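`O=[S:7]1(=O)[CH2:6][CH:8]=[CH:5][C:9](c2cccc(C(F)(F)F)c2)=[CH:4][CH2:1]1`

The bonds that must break are C6-S7 and C1-S7, in the step `O=[S:7]1(=O)[CH2:6][CH:8]=[CH:5][C:9](c2cccc(C(F)(F)F)c2)=[CH:4][CH2:1]1>>O=[S:7]=O.FC(F)(F)c1cccc(/[C:9](=[CH:5]/[CH:8]=[CH2:6])[CH:4]=[CH2:1])c1`. As drawn, from left to right, this step is a cheletropic loss of sulfur dioxide from a 2,7-dihydrothiepine 1,1-dioxide to a hexa-1,3,5-triene whose middle double bond is cis along the chain.

The reactant `O=[S:7]1(=O)[CH2:6][CH:8]=[CH:5][C:9](c2cccc(C(F)(F)F)c2)=[CH:4][CH2:1]1` is a seven-membered ring of six carbons and one sulfur. S7 carries two doubly bonded oxygens, and its two ring neighbours are the methylene carbons C6 and C1. From C6 the ring passes along a single bond to C8; C8 and C5 share a double bond, a single bond joins C5 to C9, C9 and C4 share a second double bond, and a single bond joins C4 to C1. C9 is the one ring carbon with a substituent: a benzene ring bearing a trifluoromethyl group meta to the point of attachment. C8, C5 and C4 carry one hydrogen each, and C6 and C1 carry two each.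

The product side holds two molecules. One, `O=[S:7]=O`, is sulfur dioxide: S7 with its two oxygens and no bond to carbon. The other, `[CH2:6]=[CH:8]/[CH:5]=[C:9](\[CH:4]=[CH2:1])c1cccc(C(F)(F)F)c1`, is an open chain of six carbons in the order C6, C8, C5, C9, C4, C1, with the aryl group on C9. With C6-S7 and C1-S7 gone, C6 and C1 are the chain ends, each a methylene group bonded to one carbon. C6-C8 rises to a double bond, C5-C9 rises to a double bond, and C4-C1 rises to a double bond. C8-C5 drops to a single bond, and C9-C4 drops to a single bond. No bond joins two atoms that stood unbonded in the reactant.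

A reaction energy is the difference between the separate, relaxed molecules of the two sides; one set of geometries, optimised at B3LYP-D3(BJ)/def2-SVP, serves both levels; electronic energies in the gas phase are used throughout. At B3LYP-D3(BJ)/def2-SVP this step's reaction energy is 13.3 kcal/mol; at B3LYP-D3(BJ)/def2-TZVP it is 16.8 kcal/mol: a shift of +3.5 kcal/mol. For this class (137 counted steps), the median shift is +3.2 kcal/mol and eight of ten fall between +1.7 kcal/mol and +3.9 kcal/mol; among those counted, this step lies inside that span. Given a further step of the class, the reaction energy at B3LYP-D3(BJ)/def2-TZVP is estimated as the one at B3LYP-D3(BJ)/def2-SVP plus 3.2 kcal/mol; 1.5 kcal/mol is the margin (how far that span reaches from its median); what the margin covers is the shift's spread among the counted steps, not the error of either level. On this step: 13.3 kcal/mol plus 3.2 kcal/mol gives 16.5 kcal/mol; the value computed at B3LYP-D3(BJ)/def2-TZVP is 16.8 kcal/mol; the difference, 0.3 kcal/mol, is inside the margin; if the 3.2 kcal/mol is left out, the gap comes to 3.5 kcal/mol.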